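`N#CC[N:7]=[N+:2]=[N-:4].COC(=O)c1ccc([C:3]#[CH:9])cc1`

Two bonds have to be made in this step, N7-C9 and N4-C3, and none is drawn as breaking; the reaction as written is `N#CC[N:7]=[N+:2]=[N-:4].COC(=O)c1ccc([C:3]#[CH:9])cc1>>COC(=O)c1ccc(-[c:3]2[n:4][n:2][n:7](CC#N)[cH:9]2)cc1`. The step drawn here, read from left to right, is a 1,3-dipolar cycloaddition of an azide to an alkyne. On the left stands an azide whose three nitrogens run N7, N2, N4 in a chain. N7 carries the cyanomethyl group, and as drawn N2 bears a formal positive charge and N4 a formal negative one. Its partner is a terminal alkyne: C9 bears the hydrogen, and C3 is attached to a benzene ring that has a methyl ester group in the para position. On the right, C3, N4, N2, N7 and C9 are joined in a five-membered ring. The new connections place C9 between C3 and N7, so the benzene ring and the cyanomethyl group stand on ring atoms that C9 separates. The atoms of C9-C3 and of N2-N4 remain bonded to each other across the change, the former drawn as a triple bond on the left and both drawn as ring bonds on the right.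

Reading the path needs two conventions. The setting, unless another is named: electronic energy, B3LYP-D3(BJ)/def2-SVP, the gas phase, with a barrier measured from the complex of the two partners. Bond orders are Wiberg bond orders in the IAO basis. The path has a single stage. Where does the transition state lie? The transition state lies at 29% of the stretch of the path in which the bonds change. How far apart do N7 and C9, and N4 and C3, stand at the transition state? Once 29% of the stretch of the path in which the bonds change lies behind, the electronic energy at B3LYP-D3(BJ)/def2-SVP in the gas phase has come to 20.1 kcal/mol above the complex of the two partners; N7-C9 measures 2.15 Å (bond order 0.29), N4-C3 measures 2.26 Å (0.26). How high is the climb? The calculation gives a 20.1 kcal/mol barrier in electronic energy above the complex of the two partners at B3LYP-D3(BJ)/def2-SVP in the gas phase. Beside that figure stands a 23.9 kcal/mol barrier in electronic energy above the complex of the two partners at ωB97M-V/def2-TZVP//B3LYP-D3(BJ)/def2-SVP in the gas phase. How far have the bond changes come at the transition state? Judged by how far the bond changes have come at the transition state, 21% on average (under 40% early, over 60% late), the transition state is early; the per cent of the stretch says where it lies on the way, which is another measure.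

The next point to read concerns the same pairs, N7 with C9 and N4 with C3. Once 75% of the stretch of the path in which the bonds change lies behind, the electronic energy at B3LYP-D3(BJ)/def2-SVP in the gas phase has come to 17.8 kcal/mol below the complex of the two partners; N7-C9 measures 1.65 Å (bond order 0.94), N4-C3 measures 1.72 Å (0.90). At 75% of that stretch the path is not yet at its end: the energy there lies 51.2 kcal/mol above the minimum at the product end of the path. The step as a whole has a reaction energy of -69.0 kcal/mol in electronic energy between the minima at the two ends of the path at B3LYP-D3(BJ)/def2-SVP in the gas phase.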